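Let us draw what we have to make and break, labels on: `C[CH:6]=[N+:2]=[N-:4].CCO[C:3](C)=[CH2:8]>>CCO[C@:3]1(C)[C@H:6](C)[N:2]=[N:4][CH2:8]1`. Two bonds form, C6-C3 and N4-C8. Nothing breaks outright. C6-N2 drops to a single bond, and C3-C8 drops to a single bond. As drawn, from left to right, this step is a 1,3-dipolar cycloaddition of a diazo compound to an alkene.

Look at the atoms on the board. C6 carries a methyl group and a hydrogen, and N4 is the terminal nitrogen. C3 carries the ethoxy group and a methyl group, and C8 is the methylene end. C6 is joined to C3 and N4 to C8, so a ring of five atoms closes in the product: C3, C6, N2, N4 and C8.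

We locate the saddle point and the minima on both sides at B3LYP-D3(BJ)/def2-SVP. Every other level is a single point on those geometries. How high is the barrier at each level? How far does the number differ from one level to the next? And what becomes of the reaction energy? One convention for the board: energies are given in electronic energy at B3LYP-D3(BJ)/def2-SVP in the gas phase and a barrier is counted from the separated molecules, unless something else is named.

We take the shifts before the barriers. The opening line changes the basis set alone: going from B3LYP-D3(BJ)/def2-SVP to B3LYP-D3(BJ)/def2-TZVP//B3LYP-D3(BJ)/def2-SVP, in electronic energy in the gas phase, raises the barrier, counted from the separated molecules, by 3.0 kcal/mol. Next come two levels on the basis set of the geometry's own level. For the first of them, going from B3LYP-D3(BJ)/def2-SVP to PBE0-D3(BJ)/def2-SVP//B3LYP-D3(BJ)/def2-SVP, in electronic energy in the gas phase, moves the barrier, counted from the separated molecules, by 0.3 kcal/mol: the two values count as about the same. For the second, going from B3LYP-D3(BJ)/def2-SVP to ωB97X-D/def2-SVP//B3LYP-D3(BJ)/def2-SVP, in electronic energy in the gas phase, raises the barrier, counted from the separated molecules, by 3.0 kcal/mol. The closing line changes functional and basis set at once: going from B3LYP-D3(BJ)/def2-SVP to M06-2X/6-311+G(d,p)//B3LYP-D3(BJ)/def2-SVP, in electronic energy in the gas phase, raises the barrier, counted from the separated molecules, by 2.5 kcal/mol.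

Now the barriers themselves, in the same order. The column starts, in the calculation, with a barrier of 17.0 kcal/mol at B3LYP-D3(BJ)/def2-SVP in the gas phase, in electronic energy, above the separated molecules. Beneath it we write a barrier of 20.0 kcal/mol at B3LYP-D3(BJ)/def2-TZVP//B3LYP-D3(BJ)/def2-SVP in the gas phase, in electronic energy, above the separated molecules. The third entry is a barrier of 16.7 kcal/mol at PBE0-D3(BJ)/def2-SVP//B3LYP-D3(BJ)/def2-SVP in the gas phase, in electronic energy, above the separated molecules. The fourth entry is a barrier of 20.0 kcal/mol at ωB97X-D/def2-SVP//B3LYP-D3(BJ)/def2-SVP in the gas phase, in electronic energy, above the separated molecules. The column closes with a barrier of 19.5 kcal/mol at M06-2X/6-311+G(d,p)//B3LYP-D3(BJ)/def2-SVP in the gas phase, in electronic energy, above the separated molecules.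

Now the reaction energies, down a second column in the same order. At its head the calculation has a reaction energy of -28.0 kcal/mol at B3LYP-D3(BJ)/def2-SVP in the gas phase, in electronic energy, between the separate, relaxed molecules of the two sides. Under that stands a reaction energy of -23.3 kcal/mol at B3LYP-D3(BJ)/def2-TZVP//B3LYP-D3(BJ)/def2-SVP in the gas phase, in electronic energy, between the separate, relaxed molecules of the two sides. Then we enter a reaction energy of -35.6 kcal/mol at PBE0-D3(BJ)/def2-SVP//B3LYP-D3(BJ)/def2-SVP in the gas phase, in electronic energy, between the separate, relaxed molecules of the two sides. The next entry is a reaction energy of -35.0 kcal/mol at ωB97X-D/def2-SVP//B3LYP-D3(BJ)/def2-SVP in the gas phase, in electronic energy, between the separate, relaxed molecules of the two sides. At the foot we write a reaction energy of -33.9 kcal/mol at M06-2X/6-311+G(d,p)//B3LYP-D3(BJ)/def2-SVP in the gas phase, in electronic energy, between the separate, relaxed molecules of the two sides.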